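Start with the groups at the reacting atoms in `CO[C:5]1=[N:1][C@H:2](c2c(F)c(F)c(F)c(F)c2F)[CH2:3]1>>CO[C:5](/[N:1]=[CH:2]\c1c(F)c(F)c(F)c(F)c1F)=[CH2:3]`: a methoxy group sits on C5, and a pentafluorophenyl ring sits on C2. As drawn, from left to right, this step is a four-electron ring opening of a 1-azetine.

The reactant is a four-membered ring of one nitrogen and three carbons, with one double bond in it. Going round the ring, C5 is joined to N1 by that double bond, N1 is joined to C2, C2 to C3, and C3 back to C5. C5 carries the methoxy oxygen and has no hydrogen. C2 carries the aryl ring and one hydrogen, and it is the one stereocentre of the molecule. C3 is a methylene carbon with two hydrogens and no substituent. N1 bears nothing beyond its two ring bonds. The aryl ring has fluorine at all five of its free positions, including both positions next to the carbon attached to C2.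

One bond breaks: C3-C2 is lost, and the ring is open. C5-N1 drops to a single bond. C3-C5 rises to a double bond, and N1-C2 rises to a double bond. The product is an open chain with a methylene end at C3, the methoxy group on C5, and the aryl ring and one hydrogen on C2, where the stereocentre is gone. The drawn product has C5 and the aryl ring on the same side of the N1-C2 double bond.

Electronic energies in the gas phase, barriers from the reactant at its lowest located minimum; both levels on geometries from B3LYP-D3(BJ)/def2-SVP. -0.7 kcal/mol: by so much this step's barrier moves from B3LYP-D3(BJ)/def2-SVP, 37.0 kcal/mol, to B3LYP-D3(BJ)/def2-TZVP, 36.3 kcal/mol. That move has a median of -1.3 kcal/mol in its class (328 steps computed alike) and runs from -1.7 kcal/mol to -0.7 kcal/mol in eight of ten: this step lies at the upper edge of that span. For a next step of this class computed alike: add the class's median to the barrier at B3LYP-D3(BJ)/def2-SVP and allow for 0.6 kcal/mol: so near the sum came to the barrier at B3LYP-D3(BJ)/def2-TZVP in eight of ten or more of these steps. Held against this step: the sum, 35.7 kcal/mol, lies 0.6 kcal/mol from the barrier at B3LYP-D3(BJ)/def2-TZVP, 36.3 kcal/mol: inside the allowance.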